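`CC1O[C:8](=O)[C:6]1=O.C[CH:9]=[CH2:2]`

Two bonds have to be made, C9-C8 and C2-C6, and one has to go: C8-C6 breaks. That much can be read off the labelled reaction `CC1O[C:8](=O)[C:6]1=O.C[CH:9]=[CH2:2]>>CC1O[C:8](=O)[CH:9](C)[CH2:2][C:6]1=O`. In `CC1O[C:8](=O)[C:6]1=O` the ester carbon C8 and the ketone carbon C6 are neighbours in a ring of four atoms. The alkene `C[CH:9]=[CH2:2]` brings C9, which bears a methyl group, and the methylene end C2. The two alkene carbons enter between C8 and C6, and C9-C2 drops to a single bond. The product `CC1CC(=O)C(C)OC1=O` is therefore a ring of six atoms, with the lactone and the ketone both kept.

At the saddle point the reacting atoms C8, C9, C2 and C6 form a ring of four atoms. What has to be known about such a passage is its height, and a height is a number at some level of theory. How high is the barrier at the level where the geometries were found? What does each other level say on those same optimised structures? What does the dispersion term contribute?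

Before any energy, the convention: what follows is electronic energy at B3LYP-D3(BJ)/def2-SVP in the gas phase wherever nothing else is named, with each barrier counted from the separated molecules. For the geometry's own level the calculation finds a barrier in electronic energy above the separated molecules at B3LYP-D3(BJ)/def2-SVP in the gas phase that comes to 37.5 kcal/mol.

What remains once the dispersion term is left out? The single points then yield a barrier in electronic energy above the separated molecules at B3LYP/def2-SVP//B3LYP-D3(BJ)/def2-SVP in the gas phase that comes to 44.8 kcal/mol. Next in line stands a barrier in electronic energy above the separated molecules at M06-2X/def2-TZVP//B3LYP-D3(BJ)/def2-SVP in the gas phase that comes to 39.4 kcal/mol. The fourth entry is a barrier in electronic energy above the separated molecules at ωB97M-V/def2-TZVP//B3LYP-D3(BJ)/def2-SVP in the gas phase that comes to 40.9 kcal/mol.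

A sceptic wants the differences set against the geometry's own level, one at a time. On the dispersion term, at B3LYP-D3(BJ)/def2-SVP, in electronic energy, the D3(BJ) dispersion term lowers the barrier, counted from the separated molecules, by 7.3 kcal/mol. Then the two levels with the other basis set, in the same order. In electronic energy in the gas phase, the change from B3LYP-D3(BJ)/def2-SVP to M06-2X/def2-TZVP//B3LYP-D3(BJ)/def2-SVP raises the barrier, counted from the separated molecules, by 1.9 kcal/mol. In electronic energy in the gas phase, the change from B3LYP-D3(BJ)/def2-SVP to ωB97M-V/def2-TZVP//B3LYP-D3(BJ)/def2-SVP raises the barrier, counted from the separated molecules, by 3.4 kcal/mol.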